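On the board we have two bonds to deal with, in `Cl[C:6][CH2:8]c1ccoc1>>Cl/[CH:6]=[CH:8]/c1ccoc1`: H8-C6 forms and H8-C8 breaks. As drawn, from left to right, this step is a 1,2-shift of hydrogen in a singlet carbene.

Let us read the left side slowly. C6 carries the chlorine and is joined to C8. C8 carries the five-membered ring with its one oxygen, and it also carries two hydrogens, of which H8 is the one that moves. Now the right side. The former H8 is bonded to C6, and C8-C6 rises to a double bond. The chlorine stays on C6 and the ring stays on C8, so one hydrogen passes from a carbon to its neighbour.

The calculation locates the saddle point of this passage, and the minima on both sides, at B3LYP-D3(BJ)/def2-SVP. Every other level is a single point on those optimised structures. What does the passage cost at the level of the geometry? What do the other levels make of these structures? And how far does each of them stand from the geometry's own value?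

Unless something else is named, barriers are counted from the reactant at its lowest located minimum and given in electronic energy, in the gas phase, at B3LYP-D3(BJ)/def2-SVP. For the passage of H8 from C8 to C6, we begin with a barrier of 7.6 kcal/mol at B3LYP-D3(BJ)/def2-SVP in the gas phase, in electronic energy, above the reactant at its lowest located minimum. Our first single point brings a barrier of 7.3 kcal/mol at B3LYP/6-31G(d)//B3LYP-D3(BJ)/def2-SVP in the gas phase, in electronic energy, above the reactant at its lowest located minimum. Our second single point brings a barrier of 5.8 kcal/mol at PBE0-D3(BJ)/def2-TZVP//B3LYP-D3(BJ)/def2-SVP in the gas phase, in electronic energy, above the reactant at its lowest located minimum.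

Now we turn to the far end of the path, where the former H8 is bonded to C6. The geometry's own level gives a -65.1 kcal/mol reaction energy at B3LYP-D3(BJ)/def2-SVP in the gas phase, in electronic energy, between the reactant and the product, each at its lowest located minimum. The first single point gives a -66.1 kcal/mol reaction energy at B3LYP/6-31G(d)//B3LYP-D3(BJ)/def2-SVP in the gas phase, in electronic energy, between the reactant and the product, each at its lowest located minimum. The second gives a -64.3 kcal/mol reaction energy at PBE0-D3(BJ)/def2-TZVP//B3LYP-D3(BJ)/def2-SVP in the gas phase, in electronic energy, between the reactant and the product, each at its lowest located minimum.

Back to the barrier, with the levels in the order we have used so far. How large is each shift? For the first single point, set against B3LYP-D3(BJ)/def2-SVP, B3LYP/6-31G(d)//B3LYP-D3(BJ)/def2-SVP moves the barrier, counted from the reactant at its lowest located minimum, by 0.3 kcal/mol: the two values count as about the same; both barriers are in electronic energy in the gas phase. For the second, set against B3LYP-D3(BJ)/def2-SVP, PBE0-D3(BJ)/def2-TZVP//B3LYP-D3(BJ)/def2-SVP lowers the barrier, counted from the reactant at its lowest located minimum, by 1.8 kcal/mol; both barriers are in electronic energy in the gas phase.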